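Which groups sit on the reacting atoms of `CC/[CH:4]=[N+:1](/C)[O-:3]` and `N#CC[CH:6]=[CH2:9]`, and what has become of those atoms in `CC[C@@H:4]1[N:1](C)[O:3][C@@H:6](CC#N)[CH2:9]1`?

As drawn, from left to right, this step is a 1,3-dipolar cycloaddition of a nitrone to an alkene.

In the nitrone, C4 carries an ethyl group and one hydrogen and is joined to N1 by a double bond. N1 bears a methyl group and a formal positive charge, and O3 bears a formal negative charge. In the alkene, C6 carries a cyanomethyl group and one hydrogen, and C9 is a methylene end joined to C6 by the double bond.

Which bonds are new on the product side? C4-C9 forms, joining the carbon with the ethyl group to the methylene end. O3-C6 forms, joining the oxygen of the nitrone to the carbon with the cyanomethyl group.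

And what is gone? C4-N1 drops to a single bond, and C9-C6 drops to a single bond. Both formal charges are gone as well: N1 and O3 are drawn uncharged.

What kind of molecule stands on the product side? It is a single molecule with a ring of five atoms: three carbons, one nitrogen and one oxygen. Each of C4 and C6 is drawn there with a defined configuration.

In this class two molecules become one; the geometries, the harmonic frequencies and the energies all come from one level, B3LYP-D3(BJ)/def2-SVP in the gas phase; each reaction energy is the difference between the separate, relaxed molecules of the two sides: what the product side has, less what the reactant side has; 298.15 K, every species an ideal gas at 1 atm. This step's reaction energy is -32.0 kcal/mol in electronic energy and -14.7 kcal/mol in free energy: a correction of +17.3 kcal/mol. +14.2 kcal/mol is the entropy term by itself: two freely moving molecules have become one, which trades translation and rotation for vibration; beside the entropy term stands +3.1 kcal/mol of zero-point energy and thermal enthalpy. Class aside, over 22,021 computed steps in which two molecules become one, none larger than 28 non-hydrogen atoms, the middle one of the corrections is +18.1 kcal/mol; four in five stay between +16.1 kcal/mol and +19.7 kcal/mol; for a similar step of a class not counted here: add 18.1 kcal/mol to its electronic reaction energy; margin 2.0 kcal/mol. That margin comes from the classes counted, most of them cycloadditions, and does not hold for every class: many steps that join two molecules add only about 15 kcal/mol. Among 493 counted steps of this class the median correction is +17.5 kcal/mol; +16.6 kcal/mol to +18.5 kcal/mol holds four in five; this step's own correction lies inside that range. Knowing the class sharpens the estimate: add 17.5 kcal/mol to the electronic reaction energy of a further step to reach the one in free energy, margin 1.0 kcal/mol, that range's farthest reach from its median; it is the correction's spread that the margin measures: how accurate the reaction energy is at this level is another matter. For this step the coarser estimate is -13.9 kcal/mol, the computed value -14.7 kcal/mol: 0.8 kcal/mol away, inside the coarser rule's margin of 2.0 kcal/mol. The class's rule yields -32.0 kcal/mol plus 17.5 kcal/mol, that is -14.5 kcal/mol, and leaves 0.2 kcal/mol to the computed -14.7 kcal/mol: inside the class's margin of 1.0 kcal/mol; on this step the class's rule is the closer of the two.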